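`N#CCC[C:5]1(CCC#N)[N:1]=[N:2][CH2:3][S:4]1`

C3-N2 and N1-C5 are the two bonds that have to break, so let us write the whole step on the board: `N#CCC[C:5]1(CCC#N)[N:1]=[N:2][CH2:3][S:4]1>>N#CCC[C-:5](CCC#N)[S+:4]=[CH2:3].[N:1]#[N:2]`. The step drawn here, read from left to right, is a loss of dinitrogen from a 2,5-dihydro-1,3,4-thiadiazole to a reactive thiocarbonyl ylide, which goes on to a thiirane in the Barton-Kellogg olefination.

We begin with what the drawing tells us. The reactant is a ring of five atoms. C5 is bonded to N1 and S4 and carries two identical chains, each ending in a cyano group. C3 is a methylene group between N2 and S4. On the right, N1 and N2 leave as dinitrogen, and N2-N1, drawn double in the ring, is drawn triple there. C3-S4 rises to a double bond, and the right-hand side has a positive charge on S4 and a negative charge on C5.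

So what do we ask? How long are the two breaking bonds at the transition state, and how far has each come? We start from C3-N2 measuring 1.46 Å at the reactant end of the path and N1-C5 measuring 1.49 Å. The optimised transition state has C3-N2 at 2.00 Å and N1-C5 at 2.06 Å at the transition state.

To put a figure on progress, we need a definition. By bond order is meant the Wiberg bond order in the IAO basis, by charge the IAO charge, at B3LYP-D3(BJ)/def2-SVP. Now, how far has each bond come? C3-N2 has made 53% of its change in bond order at the transition state, and N1-C5 has made 56% of its change in bond order. N1-C5 and C3-N2 are about equally far along at the transition state.

Where does this put us between reactant and product? This is a central transition state, and the path runs in one stage.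

What about the charge on the two carbons that part from nitrogen? For C3, the calculation has a charge of -0.26 e on C3 at the reactant end of the path and a charge of -0.41 e on C3 at the transition state. For C5, we read a charge of 0.03 e on C5 at the reactant end of the path and a charge of -0.10 e on C5 at the transition state.

Now we turn to the climb. Energies are given in electronic energy at ωB97M-V/def2-TZVP//B3LYP-D3(BJ)/def2-SVP in the gas phase and a barrier is counted from the reactant at its lowest located minimum, unless something else is named. The calculation gives a 33.0 kcal/mol barrier in electronic energy above the reactant at its lowest located minimum at ωB97M-V/def2-TZVP//B3LYP-D3(BJ)/def2-SVP in the gas phase.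

And where does the step end? We arrive at a reaction energy that comes to 5.8 kcal/mol in electronic energy between the separate, relaxed molecules of the two sides at ωB97M-V/def2-TZVP//B3LYP-D3(BJ)/def2-SVP in the gas phase.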